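B: How high is the barrier for this step?

A: Begin with the structures: `O([C@@H:6](CCn1ccnc1)[c:2]1sccc1)Cc1c(Cl)cc(cc1)Cl.C1(c2ccccc2C(=O)[N:3]1[O:4])=O>>C(Cn1cncc1)[C:6](OCc1ccc(cc1Cl)Cl)[c:2]1sccc1.c1cc2c(cc1)C([N:3]([OH:4])C2=O)=O`.

A: The reaction is a hydrogen atom transfer to the phthalimide N-oxyl radical.

B: Which bonds have to change, and what stands around them?

A: H6-O4 forms and C6-H6 breaks. In the substrate, C6 carries H6, the ether oxygen, a chain of two methylene groups running to the imidazole ring, and C2 of the thiophene ring. The other carbon on the ether oxygen, the methylene attached to the dichlorinated benzene ring, bears hydrogens too, but the step as drawn removes H6 from C6.

B: And the partner?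

A: O4 is the oxygen radical of the phthalimide oxyl. It is bonded to N3, and N3 is bonded to both carbonyl carbons of the ring.

B: What do the products look like?

A: In the product, C6 has three neighbours and is drawn as a carbon radical. O4 carries the former H6 and is no longer a radical.

B: How far does H6 stand from each of its two partners at the transition state?

A: The optimised saddle point shows lengths of 1.28 Å for H6-O4 and 1.29 Å for C6-H6 at the saddle. On the two sides of it stand C6-H6 at 1.10 Å at the reactant end of the path and H6-O4 at 0.98 Å in the path's last minimum.

B: C6 is tied to the thiophene ring through C2, and O4 is tied to N3. Do those two neighbouring bonds differ from picture to picture?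

A: For the bond to the thiophene ring, the computation shows C6-C2 at 1.51 Å at the start of the path, C6-C2 at 1.47 Å in the transition structure and C6-C2 at 1.39 Å at the path's product end. On the oxyl side, the optimised structures show N3-O4 of length 1.25 Å at the path's start, N3-O4 at 1.32 Å at the saddle point and N3-O4 at 1.36 Å at the path's product end.

B: Now the energies. What convention applies?

A: For all of them: gas-phase free energy (low modes after Grimme, at 298 K and 1 atm) is meant, counted from the complex of the two partners. Both energies and geometries were computed with OrbMol v2, which is a neural network potential. The potential approximates ωB97M-V with def2-TZVPD. Every electronic energy carries a correction from a small network taught on related steps at the potential's target DFT level.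

B: So how high is it?

A: The hydrogen transfer from C6 to O4 has a barrier of 12.9 kcal/mol. Only one starting arrangement and conformer of the partners was followed.

B: And where do the products come out?

A: The step comes out with an energy change of -2.9 kcal/mol from one end of the path to the other, the products staying together as one complex. The correction enters the electronic energy only, and the thermal terms are the potential's own.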